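I start with the drawing: `CC[C:9]#[N+:7][CH2-:8].CN(C)C(=O)C[C:2]#[CH:3]>>CC[C:9]1=[N:7][CH2:8][CH:3]=[C:2]1CC(=O)N(C)C`. I take the left partner atom by atom. C9 carries an ethyl group and is triple-bonded to N7. N7 has a formal positive charge. C8 sits on N7 as a methylene end with a formal negative charge. Now the right partner. C3 is the terminal alkyne carbon and carries one hydrogen. C2 is the inner alkyne carbon. It carries a methylene group, and that methylene is bonded to the carbonyl carbon of a dimethylamide group. So one methylene carbon stands between C2 and the carbonyl carbon.

The step drawn here, read from left to right, is a 1,3-dipolar cycloaddition of a nitrile ylide to an alkyne.

I read off the bonds. C9-C2 forms. C8-C3 forms. I count two new bonds, both between the partners. C2-C3 is drawn triple on the left and double on the right. The drawn product holds a ring of five atoms, one of them nitrogen. Going round it, I meet C9, N7, C8, C3 and C2. C9 is drawn double-bonded to N7, and C3 double-bonded to C2. The ethyl group stays on C9, and the methylene arm to the amide stays on C2. C8 is now a methylene group between N7 and C3. C3 keeps its hydrogen. Those are the drawn facts. Now I go along the path.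

I need the conventions now. The setting, unless another is named: electronic energy, B3LYP-D3(BJ)/def2-SVP, the gas phase, with a barrier measured from the complex of the two partners. By bond order is meant the Wiberg bond order in the IAO basis, by charge the IAO charge.

The atoms to watch are C9 and C2, and C8 and C3. 25% of the way along the stretch of the path in which the bonds change, the electronic energy at B3LYP-D3(BJ)/def2-SVP in the gas phase lies 9.3 kcal/mol above the complex of the two partners; C9-C2 measures 2.50 Å (bond order 0.17), C8-C3 measures 2.53 Å (0.18).

Where does the transition state lie? 28% of the stretch of the path in which the bonds change lies before the transition state.

How high is the barrier there? The calculation gives a 9.4 kcal/mol barrier above the complex of the two partners, in electronic energy at B3LYP-D3(BJ)/def2-SVP in the gas phase. Beside it stands a 10.2 kcal/mol barrier above the complex of the two partners, in electronic energy at ωB97M-V/def2-TZVP//B3LYP-D3(BJ)/def2-SVP in the gas phase.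

Is that transition state early or late? Judged by how far the bond changes have come at the transition state, 20% on average (under 40% early, over 60% late), the transition state is early; the per cent of the stretch says where it lies on the way, which is another measure. Along the path the bonds change in one stage.

Then I return to C9 and C2, and to C8 and C3. 51% of the way along the stretch of the path in which the bonds change, the electronic energy at B3LYP-D3(BJ)/def2-SVP in the gas phase lies 0.7 kcal/mol below the complex of the two partners; C9-C2 measures 2.24 Å (bond order 0.49), C8-C3 measures 2.14 Å (0.57). The path goes on beyond the point at 51% of that stretch: the energy there is still 86.4 kcal/mol above the minimum at the product end of the path. The step has a reaction energy that comes to -87.1 kcal/mol between the minima at the two ends of the path, in electronic energy at B3LYP-D3(BJ)/def2-SVP in the gas phase.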